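Friends, the board shows `O=[c:4]1[o:7][c:9](-c2ccc(Br)cc2)[n:2][n:1]1C1CC1>>O=[C:4]=[O:7].Brc1ccc([C:9]#[N+:2][N-:1]C2CC2)cc1`. Seeing this, the forecaster thought of a stable ring with good delocalisation. The step drawn here, read from left to right, is a loss of carbon dioxide from a 1,3,4-oxadiazol-2(3H)-one to a nitrile imine.

Let us read the drawing slowly. We have a five-membered ring with a bromophenyl group on one carbon and a cyclopropyl group on one nitrogen. C9 bears the bromophenyl group, N1 bears the cyclopropyl group, and C4 bears the exocyclic oxygen. O7 links C4 to C9, and N2 links C9 to N1. On the right of the arrow, C4 leaves with both of its oxygens as carbon dioxide, while C9, N2 and N1 stay joined in a chain. C9-O7 breaks and N1-C4 breaks in the same step. No bond forms.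

Now the forecaster's reasoning, taken slowly. The forecaster reasoned that a delocalised ring of this kind should give up its two bonds reluctantly. It reasoned that the nitrile imine would be a dipole of high energy. It thought the bromophenyl group should help by stabilising cationic character at C9. The forecaster guessed a barrier from these considerations.

The two ring bonds were expected to stretch unevenly. The forecaster reasoned that stretching C9-O7 would put negative charge on O7 and positive charge on C9. That positive charge should find help from the aryl ring and from the lone pair on N2. Stretching N1-C4 instead would leave a cationic C4 beside an anionic N1, and the forecaster thought that less favourable. It guessed a strong stretch in C9-O7 at the transition state and a lesser stretch in N1-C4. It argued, mistakenly, that the product side would pull the saddle back toward the reactant, whereas by Hammond's postulate a product of high energy draws the saddle toward the product. The forecaster concluded that all this would put the transition state at a central position.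

Let us turn to the calculation. Here the level is PBE0-D3(BJ)/def2-SVP//B3LYP-D3(BJ)/def2-SVP in the gas phase, energies are told in free energy (low modes after Grimme, 1 M) and a barrier is measured from the minimum at the reactant end of the path, save where something else is named.

We begin with the two ends of the path, where the calculation has a reaction energy of 44.4 kcal/mol between the minima at the two ends of the path, in free energy (low modes after Grimme, 1 M) at PBE0-D3(BJ)/def2-SVP//B3LYP-D3(BJ)/def2-SVP in the gas phase. Now the climb itself, which comes out as a barrier of 57.4 kcal/mol above the minimum at the reactant end of the path, in free energy (low modes after Grimme, 1 M) at PBE0-D3(BJ)/def2-SVP//B3LYP-D3(BJ)/def2-SVP in the gas phase. The blind forecast of 36.0 kcal/mol for the barrier in free energy (low modes after Grimme, 1 M) above the minimum at the reactant end of the path at PBE0-D3(BJ)/def2-SVP//B3LYP-D3(BJ)/def2-SVP in the gas phase lies 21.4 kcal/mol under the calculated value.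

The calculation locates the transition state with a single imaginary frequency of 223i cm-1. Take the ring oxygen's bond to the aryl-bearing carbon, where we find C9-O7 measuring 1.36 Å at the reactant end of the path and then C9-O7 measuring 2.47 Å at the transition state. The forecast of 2.10 Å for C9-O7 is 0.37 Å shorter than the calculated value. Across the ring, the optimised structures have N1-C4 measuring 1.37 Å at the reactant end of the path and then N1-C4 measuring 1.68 Å at the transition state. The forecast of 1.72 Å for N1-C4 is 0.04 Å longer than the calculated value and counts as a hit.

Charges are IAO charges and bond orders are Wiberg bond orders in the IAO basis, at B3LYP-D3(BJ)/def2-SVP. The two breaking bonds carry a bond order of 0.11 for C9-O7 at the transition state and a bond order of 0.59 for N1-C4. Elsewhere in the ring we read a bond order of 2.18 for C9-N2, a bond order of 1.59 for C4-O7 and a bond order of 1.27 for N2-N1. C9-O7 has covered 89% of the way to its product bond order, and N1-C4 has covered 49% of the way to its product bond order. Of the stretching of the two breaking bonds in the imaginary mode, C9-O7 makes up 69%. On average the two breaking bonds stand at 69% of their change in bond order at the transition state, with a synchronicity of 0.71 at the transition state. C9-O7 is further along than N1-C4 at the transition state. The blind forecast that the transition state would be central does not hold: the saddle point is late. For steps of this kind the more reliable ωB97M-V/def2-TZVP puts the reaction energy about 3 kcal/mol lower than PBE0-D3(BJ)/def2-SVP does, which would make it about +41 kcal/mol in free energy for this step.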